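`COC(=O)c1cccc[c:7]1[O:9][C:2](SC)=[S:6]`

C7-S6 and C7-O9 are the two bonds on our board today, and here is the step that holds them: `COC(=O)c1cccc[c:7]1[O:9][C:2](SC)=[S:6]>>COC(=O)c1cccc[c:7]1[S:6][C:2](SC)=[O:9]`. Reading left to right, C7-S6 forms and C7-O9 breaks. As drawn, from left to right, this step is a 1,3 shift of an aryl group from oxygen to sulfur in O-aryl thiono compounds.

Let us look at what surrounds these atoms. C7 is a ring carbon, and the ring carbon next to it bears the ester group. On the left, O9 links C7 to C2, and C2 carries a doubly bonded S6 and a methylthio group. On the right, S6 is the link to the ring and O9 is the doubly bonded atom on C2. In the drawing, O9-C2 rises to a double bond and C2-S6 drops to a single bond. C2 stays bonded to O9 and to S6 on both sides of the arrow.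

So we have our questions. How long are the two bonds at the saddle point? How far has each one come? Where does that structure lie between the two ends? And how high is the climb?

The optimised structure has 2.25 Å for C7-S6 and 1.82 Å for C7-O9 at the transition state. We set beside these a C7-O9 distance of 1.38 Å at the reactant end of the path and a C7-S6 distance of 1.78 Å at the product end of the path. To talk about progress we need a yardstick: the charges are IAO charges and the bond orders are of Wiberg's kind, in the IAO basis, at B3LYP-D3(BJ)/def2-SVP. C7-S6 stands at 55% of its change in bond order at the transition state, and C7-O9 stands at 52% of its change in bond order. On average the two forming and breaking bonds stand at 54% of their change in bond order, and the saddle point is central. The path has a single stage.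

What is happening at C2 meanwhile? The calculation has a bond order of 1.41 for O9-C2 at the transition state and a bond order of 1.31 for C2-S6.

Which end of the molecule gives up electrons as the sulfur reaches the ring? For the sulfur end we find a charge of -0.17 e on S6 at the reactant end of the path and a charge of 0.00 e on S6 at the transition state. For the oxygen end there is a charge of -0.28 e on O9 at the reactant end of the path and a charge of -0.36 e on O9 at the transition state.

Now the energy. Energies are given in electronic energy at ωB97M-V/def2-TZVP//B3LYP-D3(BJ)/def2-SVP in the gas phase and a barrier is counted from the reactant at its lowest located minimum, unless something else is named. The climb to the saddle point comes out as a 39.8 kcal/mol barrier at ωB97M-V/def2-TZVP//B3LYP-D3(BJ)/def2-SVP in the gas phase, in electronic energy, above the reactant at its lowest located minimum. The step closes with a reaction energy of -12.3 kcal/mol at ωB97M-V/def2-TZVP//B3LYP-D3(BJ)/def2-SVP in the gas phase, in electronic energy, between the reactant and the product, each at its lowest located minimum.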